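How close can somebody come to this transition state from the bare structures alone?

Let us begin with what the forecaster could see: the structures, the bonds that change, the level and the medium. It could see no number of the calculation, so every expectation below comes from the drawing. You can look at the same drawing now: `C1CC1/[CH:1]=[CH:5]/[CH:6]=[CH2:3].N#C[C:8](C#N)=[CH2:9]>>N#C[C:8]1(C#N)[C@@H:1](C2CC2)[CH:5]=[CH:6][CH2:3][CH2:9]1`.

The step drawn here, read from left to right, is a Diels-Alder reaction.

Partner A is `[CH2:3]=[CH:6]/[CH:5]=[CH:1]/C1CC1`, which bears C1, C3, C5 and C6, and partner B is `[CH2:9]=[C:8](C#N)C#N`, which bears C8 and C9. Read the drawing atom by atom. The cyclopropyl group sits on C1, and two cyano groups sit on C8. Two bonds form, C3-C9 and C1-C8, and they close a six-membered ring. C6-C5 rises to a double bond, while C1-C5, C3-C6 and C9-C8 each drop to a single bond.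

Now follow the forecaster's reasoning. The forecaster reasoned that the two cyano groups would pull electron density out of partner B. It reasoned that the cyclopropyl group would push density into partner A. The forecaster concluded that joining C1 to C8 and C3 to C9 would be the matched polarity. The forecaster reasoned that this match should make the step cheaper than a parent diene with an unactivated alkene. It thought that the dispersion correction should pull the barrier down further. The forecaster expected C3-C9 to form well ahead because it joins the two unsubstituted ends. The forecaster expected C1-C8 to lag far behind because it joins two substituted carbons. The forecaster judged that a strongly exothermic step with a good match should have an early transition state.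

Now we can open the calculation, and the two new bonds come up for inspection. The optimised saddle point has a C3-C9 distance of 2.02 Å at the transition state. The forecast of 2.10 Å for C3-C9 proved 0.08 Å too long, which counts as a hit. The second new bond shows a C1-C8 distance of 2.87 Å. The forecast of 2.75 Å for C1-C8 proved 0.12 Å too short, which counts as a hit. For comparison, the finished ring has a C3-C9 distance of 1.54 Å at the product end of the path and a C1-C8 distance of 1.59 Å.

Lengths are one measure, and electrons give another. The charges are IAO charges and the bond orders are of Wiberg's kind, in the IAO basis. The saddle point carries a bond order of 0.49 for C3-C9 at the transition state and a bond order of 0.11 for C1-C8. Within partner A, the chain shows a bond order of 1.34 for C6-C5, a bond order of 1.43 for C3-C6 and a bond order of 1.55 for C5-C1. Partner B keeps a bond order of 1.35 for C9-C8. C3-C9 has covered 47% of the way to its product bond order, and C1-C8 has covered 12% of the way to its product bond order. On average the two forming bonds stand at 30% of their change in bond order.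

On the position of the saddle point, the blind forecast that the transition state would be early holds: the saddle point is early. The two new bonds share a synchronicity of 0.40 at the transition state. Along the path C3-C9 changes before C1-C8. Seen as a whole, the path runs in two stages through a single transition state, with no minimum between them.

Energies come next, beginning with the frontier orbitals of the two partners. The level is B3LYP-D3(BJ)/def2-SVP in the gas phase, the energies are given in enthalpy and a barrier is counted from the separated molecules, unless something else is named. Partner A offers the HOMO of partner A at -5.9 eV and the LUMO of partner A at -0.8 eV. Partner B offers the HOMO of partner B at -8.6 eV and the LUMO of partner B at -3.0 eV. Of the two possible pairings, the gap from the HOMO of partner B to the LUMO of partner A, 7.8 eV, is larger than the gap from the HOMO of partner A to the LUMO of partner B, 2.9 eV.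

That leaves the cost of the step. Reaching the saddle point costs 13.7 kcal/mol of electronic energy to distort partner A into its transition-state shape at B3LYP-D3(BJ)/def2-SVP in the gas phase. Partner B needs 9.6 kcal/mol of electronic energy to distort partner B into its transition-state shape at B3LYP-D3(BJ)/def2-SVP in the gas phase. Against these two costs stands an electronic interaction energy of -22.3 kcal/mol between the two distorted partners at the transition state at B3LYP-D3(BJ)/def2-SVP in the gas phase. The complete step has a reaction energy that comes to -39.1 kcal/mol between the separate, relaxed molecules of the two sides, in enthalpy at B3LYP-D3(BJ)/def2-SVP in the gas phase. The climb itself is a barrier that comes to 2.2 kcal/mol above the separated molecules, in enthalpy at B3LYP-D3(BJ)/def2-SVP in the gas phase. The blind forecast of 9.0 kcal/mol for the barrier in enthalpy above the separated molecules at B3LYP-D3(BJ)/def2-SVP in the gas phase proved 6.8 kcal/mol too high. On the same geometries the more reliable ωB97M-V/def2-TZVP puts this step's barrier 7.5 kcal/mol higher than B3LYP-D3(BJ)/def2-SVP does. ωB97M-V/def2-TZVP also gives this step a reaction energy of -43.3 kcal/mol in enthalpy.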